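`C[O:8][C:3]Cl.C[SiH:7](C)c1ccccc1Cl`

Three bonds concern us at the board: C3-Si7, C3-H7 and Si7-H7. Here is the step as drawn: `C[O:8][C:3]Cl.C[SiH:7](C)c1ccccc1Cl>>C[O:8][C@H:3](Cl)[Si:7](C)(C)c1ccccc1Cl`. C3-Si7 forms, C3-H7 forms, and Si7-H7 breaks. H7 leaves silicon and ends on C3, and Si7 ends on C3 as well. C3 starts with two neighbours, O8 and the chlorine, and ends with four. The step drawn here, read from left to right, is an insertion of a singlet carbene into the Si-H bond of a hydrosilane.

Now we have one saddle point and several questions to put to it. How high is the barrier? In which kind of energy do we quote it? From which zero do we count?

For our reference, unless something else is named, an energy here is an electronic energy at ωB97M-V/def2-TZVP on geometries from B3LYP-D3(BJ)/def2-SVP in the gas phase and a barrier is counted from the separated molecules. We begin with a 6.7 kcal/mol barrier at ωB97M-V/def2-TZVP//B3LYP-D3(BJ)/def2-SVP in the gas phase, in electronic energy, above the separated molecules.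

Let us walk from one kind of energy to the next. Zero-point energy is the vibrational energy that a molecule retains even in its lowest state. With that term included, we have a 7.3 kcal/mol barrier at ωB97M-V/def2-TZVP//B3LYP-D3(BJ)/def2-SVP in the gas phase, in electronic energy with zero-point energy, above the separated molecules. Enthalpy comes next, and the calculation has a 7.1 kcal/mol barrier at ωB97M-V/def2-TZVP//B3LYP-D3(BJ)/def2-SVP in the gas phase, in enthalpy, above the separated molecules. Free energy puts a 19.5 kcal/mol barrier at ωB97M-V/def2-TZVP//B3LYP-D3(BJ)/def2-SVP in the gas phase, in free energy (harmonic, 1 atm), above the separated molecules on the board. The treatment of low modes is the next thing we vary, and we write down a 20.6 kcal/mol barrier at ωB97M-V/def2-TZVP//B3LYP-D3(BJ)/def2-SVP in the gas phase, in free energy (low modes after Grimme, 1 atm), above the separated molecules. Then comes the standard state. The harmonic treatment now gives a 17.6 kcal/mol barrier at ωB97M-V/def2-TZVP//B3LYP-D3(BJ)/def2-SVP in the gas phase, in free energy (harmonic, 1 M), above the separated molecules. The low-mode treatment gives an 18.7 kcal/mol barrier at ωB97M-V/def2-TZVP//B3LYP-D3(BJ)/def2-SVP in the gas phase, in free energy (low modes after Grimme, 1 M), above the separated molecules.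

Up to here, every number has counted from the separated molecules. What becomes of the count when the zero moves to the complex of the two partners? From that zero we read a 10.4 kcal/mol barrier at ωB97M-V/def2-TZVP//B3LYP-D3(BJ)/def2-SVP in the gas phase, in electronic energy, above the complex of the two partners. Free energy from that zero comes to a 13.1 kcal/mol barrier at ωB97M-V/def2-TZVP//B3LYP-D3(BJ)/def2-SVP in the gas phase, in free energy (harmonic, 1 M), above the complex of the two partners.

How far apart do the two zeros lie? Counted from the complex of the two partners the barrier in electronic energy at B3LYP-D3(BJ)/def2-SVP in the gas phase is 5.9 kcal/mol higher than counted from the separated molecules. The depth of the complex is no sharp number here: in a double-zeta basis close partners borrow each other's basis functions, and that lowers both the complex and the transition state by a few kcal/mol against the separated molecules.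

Where does the step lead? We note a reaction energy of -60.4 kcal/mol at B3LYP-D3(BJ)/def2-SVP in the gas phase, in electronic energy, between the minima at the two ends of the path. We close on a reaction energy of -59.6 kcal/mol at ωB97M-V/def2-TZVP//B3LYP-D3(BJ)/def2-SVP in the gas phase, in electronic energy, between the minima at the two ends of the path.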